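The bonds to deal with in `C=CC[C@H]1C[C@@H:7]2[CH:8]=[CH:4][C@@:1]1(C(=O)OC)[C:6](=O)[O:3]2>>C=CC[C@H]1C[CH:7]=[CH:8][CH:4]=[C:1]1C(=O)OC.O=[C:6]=[O:3]` are C1-C6 and C7-O3, and both break. The starting material is a lactone built on a six-membered carbon ring. Going round that ring from C1, the atoms are C4, C8, C7, a methylene carbon, and a methine carbon that closes back to C1. C4 and C8 share a carbon-carbon double bond. C1 has no hydrogen: it carries the lactone carbonyl carbon C6 and a methyl ester group. C7 carries one hydrogen and the ring oxygen O3. O3 is bonded to C6, and these two atoms link C1 to C7. C6 also bears a carbonyl oxygen. The methine carbon next to C1 bears an allyl group, and the methylene carbon stands next to C7. C6 leaves with O3 and its carbonyl oxygen as carbon dioxide, and O3-C6 rises to a double bond. The ring that stays is a cyclohexadiene: C1-C4 and C8-C7 rise to double bonds, C4-C8 drops to a single bond, C1 is left with the ester group as its one substituent, and C7 with a single hydrogen.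

The numbers of 57 reactions of our own computing, each, as drawn, a retro-Diels-Alder loss of carbon dioxide from the bicyclic adduct of a 2-pyrone and an alkene, stand together on a card (a summary in numbers, counted over reactions of one class) of this reaction's class; these reactions all start from the adduct of 2-pyrone, methyl 2-pyrone-3-carboxylate or methyl 2-pyrone-5-carboxylate, and a monosubstituted alkene. Energies are electronic energies at ωB97M-V/def2-TZVP//B3LYP-D3(BJ)/def2-SVP in the gas phase; a barrier counts from the minimum at the reactant end of the path. Eight of ten barriers of the card lie between 35.9 kcal/mol and 39.8 kcal/mol; the median is 38.5 kcal/mol. Estimating each member by the median of all the others gives a mean absolute error of 1.1 kcal/mol, and 81% of the members come out within two kcal/mol. The other members' median gives this reaction 38.5 kcal/mol. This reaction's barrier from the calculation itself is 35.6 kcal/mol. Of the card's barriers eight in ten fill a range, and this one lies under its lower end. The estimate stands 2.9 kcal/mol too high, which is larger than the 1.1 kcal/mol that the card errs by on the mean. At the saddle point, for C1-C6 eight of ten of the card's reactions have 1.79 Å to 1.84 Å, the card estimates 1.83 Å, and the calculation gives 1.83 Å; for C7-O3 eight of ten of the card's reactions have 2.12 Å to 2.19 Å, the card estimates 2.14 Å, and the calculation gives 2.15 Å.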